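What the forecaster could see were two drawn reactants, `C=[CH:4]C` and `[H]/N=[CH:9]/[N:7](C)O`, the two products `C=[C:4](C)[N:7](C)O` and `N=[CH2:9]`, and the list of bonds that change. What it could not see was any number belonging to the saddle point or to either side. Read off the drawings, the step exchanges partners among four atoms. C4-H4 breaks and N7-C9 breaks. C9-H4 forms and N7-C4 forms. The reacting atoms form a ring of four atoms at the transition state.

The forecaster reasoned that an exchange of this kind, with no metal and no strongly polar help, would be electronically unfavourable. It thought that the vinylic bond to hydrogen would be strong and not acidic. It argued that the bond from N7 to the imine carbon should be strengthened by conjugation of the nitrogen lone pair, and that this conjugation would be given up on cleavage. Some relief was expected from attack of that lone pair on C4 and from a hydride-like hydrogen taken up by an electrophilic carbon. The forecaster judged that the barrier should nonetheless be very large. The forecaster assumed a reaction somewhat unfavourable in energy, and it concluded that the transition state should be neither reactant-like nor product-like. On geometry, the forecaster pictured the hydrogen as well detached from its donor carbon. It expected the new bond between nitrogen and carbon to be fairly developed, because the ring would force the heavy atoms close, but still stretched beyond an ordinary single bond.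

The saddle point and the energies are the RGD1 data set's: electronic energies at B3LYP-D3/TZVP in the gas phase, each side as the set optimised it, each molecule on its own. The set assigned the saddle point to this reaction with a trained classifier and reports no path followed from it at a DFT level. Bond orders (Wiberg, IAO basis) and IAO charges are ours, at B3LYP-D3(BJ)/def2-SVP on the set's geometries.

The geometry comes first. The optimised saddle point has C4-H4 measuring 1.55 Å at the transition state. On this breaking bond, the forecast of 1.45 Å for C4-H4 is 0.10 Å shorter than the calculated value and counts as a hit. Its forming counterpart at the same carbon appears as N7-C4 measuring 1.53 Å. The forecast of 1.75 Å for N7-C4 is 0.22 Å longer than the calculated value. The remaining two sides of the ring are C9-H4 measuring 1.63 Å and N7-C9 measuring 1.52 Å.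

The bond orders describe the same picture in another currency. For the two bonds at C4, N7-C4 has made 77% of its change in bond order, and C4-H4 has made 62% of its change in bond order. For the two bonds at C9, C9-H4 has made 34% of its change in bond order, and N7-C9 has made 27% of its change in bond order. Two comparisons can be stated for the one picture at the saddle point: at the transition state, N7-C4 is further along than N7-C9, and at the transition state, C9-H4 is less advanced than C4-H4. The spread among the four is summarised by a synchronicity of 0.74 at the transition state. Averaged over the ring, the four forming and breaking bonds have made 50% of their change in bond order on average at the transition state. Regarding the position of the saddle point, the blind forecast that the transition state would be central holds: the transition state is central.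

The energies remain. Between the two sides the calculation finds a reaction energy that comes to 9.1 kcal/mol. The way back has a reverse barrier of 73.1 kcal/mol above the separate products. In the forward direction the computed result is a barrier of 82.3 kcal/mol above the separate reactants. As to this height, the blind forecast of 90.0 kcal/mol for the barrier lies 7.7 kcal/mol over the calculated value.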